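In `CC1(C)CC[CH:1]([S@:5](C)=[O:9])[CH2:7]C1>>C[S:5][OH:9].CC1(C)CC[CH:1]=[CH:7]C1`, the bonds to be made and broken are H7-O9, which forms, and H7-C7 and C1-S5, which break. As drawn, from left to right, this step is a sulfoxide syn elimination. The reactant is a cyclohexane with two methyl groups on one ring carbon and a methylsulfinyl group on the ring carbon opposite it. That sulfinyl-bearing carbon is C1: it carries S5, one hydrogen and two ring neighbours, C7 and a methylene. C7 is itself a ring methylene: its hydrogens are H7 and one unlabelled atom, and its other ring neighbour is a methylene bonded to the dimethyl carbon. S5 carries a methyl group, the doubly bonded O9 and C1, and is a stereocentre as drawn. Read along the bonds, O9, S5, C1, C7 and H7 form a chain in the reactant, and the new H7-O9 bond joins its two ends. One molecule stands on the left and two on the right. One product is `C[S:5][OH:9]`, methanesulfenic acid, in which S5-O9 drops to a single bond, S5 bears a methyl group and O9, and O9 bears the former H7. The other is the cyclohexene `CC1(C)C[CH:7]=[CH:1]CC1`, where C7-C1 rises to a double bond and each of these two carbons bears one hydrogen. The comparison is of electronic energies in the gas phase; the geometries come from B3LYP-D3(BJ)/def2-SVP and stay the same at both levels; each reaction energy is taken between the separate, relaxed molecules of the two sides. At B3LYP-D3(BJ)/def2-SVP this step's reaction energy is 11.7 kcal/mol; at B3LYP-D3(BJ)/def2-TZVP it is 17.4 kcal/mol: a shift of +5.7 kcal/mol. For this class (121 counted steps), the shift has a median of +4.7 kcal/mol, eight of ten from +2.9 kcal/mol to +6.1 kcal/mol; not among those counted, this step lies inside that span. As to a further step of the class, the estimate of the reaction energy at B3LYP-D3(BJ)/def2-TZVP is the value at B3LYP-D3(BJ)/def2-SVP plus 4.7 kcal/mol, give or take 1.8 kcal/mol (how far that span reaches from its median); it is the shift's spread that the margin measures: how near either level comes to the true value is another matter. Worked on this step, 11.7 kcal/mol plus 4.7 kcal/mol makes 16.4 kcal/mol; the value computed at B3LYP-D3(BJ)/def2-TZVP is 17.4 kcal/mol, a gap of 1.0 kcal/mol, inside the margin; taken over unchanged, the value at B3LYP-D3(BJ)/def2-SVP would lie 5.7 kcal/mol from the one at B3LYP-D3(BJ)/def2-TZVP.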